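`CS[C:6](=[S:8])[O:3][c:7]1ccccc1-c1ccoc1>>CS[C:6]([S:8][c:7]1ccccc1-c1ccoc1)=[O:3]`

`COc1cccc[c:7]1[O:3][C:6](SC)=[S:8]>>COc1cccc[c:7]1[S:8][C:6](SC)=[O:3]`

Read from left to right, both reactions drawn here are of one class: each is a 1,3 shift of an aryl group from oxygen to sulfur in O-aryl thiono compounds.

What stays the same in both reactions is the working end of the molecule. A benzene ring carries oxygen O3 on its ring carbon C7, and O3 is joined to the thiocarbonyl carbon C6. C6 has a double bond to sulfur S8 and a single bond to a methylthio group. The bond changes are shared as well, and they take place among four atoms: C7-S8 forms and C7-O3 breaks. Between the same atoms, C6-S8 drops to a single bond and O3-C6 rises to a double bond, turning the thiocarbonyl into a carbonyl. The methylthio group stays on C6 throughout.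

One group differs from one member to the other. It sits on the ring carbon next to C7, ortho to the oxygen, and it gains or loses no bond itself. In the 3-furyl member this group is a five-membered ring with one oxygen, joined through a ring carbon that is not a neighbour of that oxygen. In the methoxy member it is a methyl on an oxygen, joined to the benzene ring through that oxygen.

Each product has C6 as a carbonyl carbon, double-bonded to O3 and single-bonded to two sulfurs: S8, which now carries the benzene ring at C7, and the sulfur of the methylthio group.

Gaps of 1.0 kcal/mol or less are left uncalled; a barrier means, for both members, the height above the reactant at its lowest located minimum; the level and the medium stay the same throughout: B3LYP-D3(BJ)/def2-SVP, in the gas phase; one set of geometries, from B3LYP-D3(BJ)/def2-SVP, serves both kinds of energy, and the harmonic frequencies come from there too; a free energy here means 298.15 K and an ideal gas at 1 atm for every molecule.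

The barriers in electronic energy are 41.4 kcal/mol for the 3-furyl member and 41.5 kcal/mol for the methoxy member, a gap of 0.1 kcal/mol: too close to call.

The 3-furyl member's barrier stands at 39.5 kcal/mol and the methoxy member's at 40.6 kcal/mol in free energy, a gap of 1.1 kcal/mol with the 3-furyl member as the lower.

Going from electronic energy to free energy, the barrier of the 3-furyl member moves by -1.9 kcal/mol, that of the methoxy member by -0.9 kcal/mol; taken as the methoxy member's barrier less the 3-furyl member's, the gap is +0.1 kcal/mol in electronic energy and +1.1 kcal/mol in free energy, a move of 1.0 kcal/mol.

Across 160 counted pairs of 145 reactions in this class, the median size of a barrier's move is 1.4 kcal/mol, that of a gap's move 0.3 kcal/mol; 0.5 kcal/mol or less is the move of eight gaps in ten; taken over the 41 pairs whose gap is called in electronic energy: the same order in free energy in 29, the other order in none, too close to call in 12; this pair is one of those counted.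

Should a further pair of this class come up, the gap in electronic energy stands for the gap in free energy, give or take 0.5 kcal/mol in eight cases of ten; a single barrier is another matter: its median move, 1.4 kcal/mol, is at least twice the gap's, 0.3 kcal/mol; how true the harmonic treatment is lies outside these numbers.

Here the gap moves by 1.0 kcal/mol, which is beyond the allowance of 0.5 kcal/mol; the order of the two is too close to call in electronic energy and called in free energy, with the 3-furyl member the lower.

How often such an estimate holds was counted on some computed cases of the class; for further cases it may hold less often.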